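`FC(F)[C:4](=[CH2:7])[N-:1][N+:3]#[C:2]c1ccccc1>>FC(F)[C:4]1=[N:1][N:3]=[C:2](c2ccccc2)[CH2:7]1`

`CC(=O)N(C)[C:4](=[CH2:7])[N-:1][N+:3]#[C:2]c1ccccc1>>CC(=O)N(C)[C:4]1=[N:1][N:3]=[C:2](c2ccccc2)[CH2:7]1`

The pair shown is made of two reactions of a single class: from left to right as drawn, a 1,5-electrocyclisation of an N-vinyl nitrile imine each time.

The difluoromethyl member and the acetyl(methyl)amino member share the same reacting chain and the same phenyl group. On the left-hand side of each reaction stands an open chain: the methylene carbon C7 is double-bonded to C4, C4 is single-bonded to N1, N1 is single-bonded to N3, and N3 is triple-bonded to C2, which bears the phenyl group. N1 carries a formal negative charge and N3 a formal positive charge. The right-hand side of each reaction is a neutral five-membered ring. Its atoms, in ring order, are C4, N1, N3, C2 and C7. The new bond is C2-C7, which closes the ring, and no two atoms bonded on the left-hand side are parted on the right-hand side. C4-C7 drops to a single bond, N1-C4 rises to a double bond, and C2-N3, triple on the left-hand side, is double on the right-hand side. The group that differs between the members sits on C4 on both sides, directly on an atom whose bonds change. In the difluoromethyl member, it is bound to C4 through a carbon bearing two fluorine atoms and a hydrogen. In the acetyl(methyl)amino member, it is bound to C4 through a nitrogen bearing a methyl group and an acetyl group.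

Right-hand side less left-hand side, taken between the reactant and the product, each at its lowest located minimum: that is either member's reaction energy; a difference of 1.0 kcal/mol or less is too close to call; above that, the lower reaction energy is the more negative or less positive one; the structures of reactants and products were optimised once, in the gas phase, and both media use them; only the medium changes; the reaction energies stay electronic and at B3LYP-D3(BJ)/def2-SVP. In the gas phase the reaction energy of the difluoromethyl member is -38.7 kcal/mol and that of the acetyl(methyl)amino member -43.4 kcal/mol; the difference comes to 4.7 kcal/mol, and the lower value belongs to the acetyl(methyl)amino member. The difluoromethyl member has a reaction energy of -41.7 kcal/mol in a conductor-like polarizable continuum model of acetonitrile, the acetyl(methyl)amino member one of -47.2 kcal/mol; the difference comes to 5.5 kcal/mol, and the lower value belongs to the acetyl(methyl)amino member. Subtracting the difluoromethyl member's reaction energy from the acetyl(methyl)amino member's gives the energy of a formal exchange: the acetyl(methyl)amino member's reaction forwards, the difluoromethyl member's backwards. The shifts from the gas phase to the conductor-like model of acetonitrile are -3.0 kcal/mol (the difluoromethyl member) and -3.8 kcal/mol (the acetyl(methyl)amino member); with its sign, the difference is -4.7 kcal/mol before and -5.5 kcal/mol after the change, 0.8 kcal/mol apart. For this class the count runs over 86 pairs, which draw on 59 reactions: the median shift of a reaction energy is 3.5 kcal/mol in size, the median change of a difference 0.5 kcal/mol; eight in ten differences change by 1.0 kcal/mol or less; a lower member is named in the gas phase in 54 pairs; in the conductor-like model of acetonitrile that member stays lower in 44, gives way in none, and the call is too close in 10; this pair was itself counted. If a further pair from the class is to be judged, no correction is applied: the difference in the gas phase is taken over in the conductor-like model of acetonitrile, and eight times out of ten that misses by 1.0 kcal/mol or less; the ranking is kept in 44 of 54 ranked pairs; the 0.5 kcal/mol of a difference compares with 3.5 kcal/mol for a reaction energy on its own: at least double; the counts compare one setting with the other and give no verdict on the continuum model. Carried over unchanged, this pair's difference would be off by 0.8 kcal/mol, within the 1.0 kcal/mol allowed; the acetyl(methyl)amino member stays the lower member, in the gas phase and in the conductor-like model of acetonitrile.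

How often such an estimate holds was counted on some computed cases of the class; for further cases it may hold less often.

B3LYP-D3(BJ)/def2-SVP puts the gas-phase reaction energies too high: on the same geometries ωB97M-V/def2-TZVP gives -50.5 kcal/mol for the difluoromethyl member and -53.7 kcal/mol for the acetyl(methyl)amino member.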